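`C[Si](C)(C)C/[C:2](=[CH:1]/[CH:3]=[CH2:5])[CH:9]=[CH2:4]`

A trimethylsilylmethyl group sits on C2, the one carbon of the chain with a substituent, and the other reacting carbons carry hydrogen alone: `C[Si](C)(C)C/[C:2](=[CH:1]/[CH:3]=[CH2:5])[CH:9]=[CH2:4]>>C[Si](C)(C)C[C:2]1=[CH:9][CH2:4][CH2:5][CH:3]=[CH:1]1`. As drawn, from left to right, this step is a 6 pi electrocyclic ring closure.

The reactant is an open chain of six carbons running C5, C3, C1, C2, C9, C4, with three double bonds in alternation: C5-C3, C1-C2 and C9-C4. C5 and C4 are the two chain ends, and each is a terminal methylene group. C3, C1 and C9 each bear one hydrogen. C2 bears no hydrogen; its third partner beyond C1 and C9 is the methylene carbon of the side group, and that carbon is joined to a silicon atom carrying three methyl groups. The silicon and its methylene stand outside the chain of reacting atoms, and their bonds are the same on both sides of the arrow. Across the C1-C2 double bond, the drawing has C3 and C9 cis to each other, with the side group cis to the hydrogen on C1.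

One new bond forms in this step: C5-C4, between the two chain ends. C5-C3 drops to a single bond, C1-C2 drops to a single bond, and C9-C4 drops to a single bond. C3-C1 rises to a double bond, and C2-C9 rises to a double bond. The product is a six-membered carbon ring, a cyclohexadiene, in which C4 and C5 are neighbouring ring methylene groups and C2 bears the trimethylsilylmethyl group as a member of the C2-C9 double bond.

Gas phase, electronic energies, barriers from the reactant at its lowest located minimum; the geometries come from B3LYP-D3(BJ)/def2-SVP. This step's barrier is 30.4 kcal/mol at M06-2X/def2-TZVP and 29.9 kcal/mol at ωB97M-V/def2-TZVP: it moves by -0.5 kcal/mol. Its class, 171 steps computed alike, has a median of -0.4 kcal/mol for that change, with eight of ten from -1.0 kcal/mol to +0.2 kcal/mol: this step lies inside that span. A small median move, -0.4 kcal/mol: on a next step of this class computed alike allow for 0.6 kcal/mol around the barrier at M06-2X/def2-TZVP with the median added: so near the sum came to the barrier at ωB97M-V/def2-TZVP in eight of ten or more of these steps. Tried on this step: 30.0 kcal/mol expected, 29.9 kcal/mol found at ωB97M-V/def2-TZVP: off by 0.1 kcal/mol, inside the allowance.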